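Question: how high is the barrier, and what does the transition state look like, when `[H]/N=[C:7](\C)[OH:2]` and `C=[C:5]=[CH:3]N` combine to give `[H]/N=C(\C)C(N)C(=C)O`?

The forecaster could see the drawn structures, the list of bonds that change, and the level and medium asked for; it could see no energy, no length and no bond order. The structures say this much. The hydroxyl oxygen O2 sits on the imine carbon C7, which also carries a methyl group. In the other molecule C5 is the middle carbon of the cumulated pair of double bonds, and C3 is the end carbon that carries the amino group. In the product O2 stands on C5 and C3 is joined to C7. C7-C3 forms, O2-C5 forms, and C7-O2 breaks. The reacting atoms C7, O2, C5 and C3 form a ring of four atoms at the transition state. To fix the names, partner A is `[H]/N=[C:7](\C)[OH:2]`, which bears O2 and C7, and partner B is `C=[C:5]=[CH:3]N`, which bears C3 and C5.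

The forecaster reasoned that a transfer across four centres should be costly, since the overlap in so tight an array was thought to be poor. It reasoned further that the substituents would soften the cost. The amino group on C3 was expected to donate into its own fragment as O2 attacks C5, so that the oxygen attack would be the leading motion; counting this donation as a help was probably a mistake, since it makes C5 electron-rich, as in an enamine, and so less open to a nucleophile. The imine nitrogen and the methyl group on C7 were expected to steady the fragment that O2 leaves, so that the cleavage should stay affordable until C3 arrives. From this the forecaster concluded that the barrier would be softened below what a bare transfer of this kind should cost. For the geometry, the forecaster pictured the breaking bond as stretched though still intact, and it thought that the new bond to oxygen would already be fairly short. The forecaster judged both of these changes to be roughly midway, so the transition state should be central.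

Now the calculation, beginning with the geometry. The optimised saddle point has a single imaginary frequency of 371i cm-1. The new bond from oxygen comes first: the structure shows an O2-C5 distance of 1.50 Å at the transition state, against an O2-C5 distance of 1.36 Å at the product end of the path. On this length, the blind forecast of 1.75 Å for O2-C5 at the transition state came out 0.25 Å too long. The bond that oxygen gives up starts from a C7-O2 distance of 1.36 Å at the reactant end of the path and stands at a C7-O2 distance of 1.62 Å at the transition state. The forecast of 1.85 Å for C7-O2 came out 0.23 Å too long. The carbon-carbon contact shows a C7-C3 distance of 2.38 Å.

How far have the bonds come? A convention is needed here: by bond order is meant the Wiberg bond order in the IAO basis, by charge the IAO charge, at B3LYP-D3(BJ)/def2-SVP. In these terms O2-C5 has covered 72% of the way to its product bond order at the transition state, and C7-O2 has covered 42% of the way to its product bond order. For the third bond, C7-C3 has covered 27% of the way to its product bond order. Over all of them, the three forming and breaking bonds have made 47% of their change in bond order on average. As to where the saddle point lies, the blind forecast that the transition state would be central holds: the saddle point is central.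

The energy remains, and its convention is that the level is ωB97M-V/def2-TZVP//B3LYP-D3(BJ)/def2-SVP in the gas phase and the energies are given in electronic energy, unless something else is named; a barrier is counted from the complex of the two partners. The products lie at a -17.2 kcal/mol reaction energy in electronic energy between the minima at the two ends of the path at ωB97M-V/def2-TZVP//B3LYP-D3(BJ)/def2-SVP in the gas phase. The cost of bending the two molecules can be read separately: the electronic distortion energy of partner A at B3LYP-D3(BJ)/def2-SVP in the gas phase, 32.1 kcal/mol, is smaller than that of partner B, 39.1 kcal/mol. Against that stands an electronic interaction energy of -4.7 kcal/mol between the two distorted partners at the transition state at B3LYP-D3(BJ)/def2-SVP in the gas phase. The climb itself comes out as a 76.9 kcal/mol barrier in electronic energy above the complex of the two partners at ωB97M-V/def2-TZVP//B3LYP-D3(BJ)/def2-SVP in the gas phase. Regarding that height, the blind forecast of 30.0 kcal/mol for the barrier in electronic energy above the complex of the two partners at ωB97M-V/def2-TZVP//B3LYP-D3(BJ)/def2-SVP in the gas phase came out 46.9 kcal/mol too low.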